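`C/[N+:4]([CH2-:3])=[CH:8]/C.FC(F)(F)[CH:2]=[CH2:7]>>C[N:4]1[CH2:3][CH2:7][C@@H:2](C(F)(F)F)[C@@H:8]1C`

`C/[N+:4]([CH2-:3])=[CH:8]/C.N#CC[CH:2]=[CH2:7]>>C[N:4]1[CH2:3][CH2:7][C@H:2](CC#N)[C@H:8]1C`

One class holds both reactions shown: taken from left to right as drawn, either one is a 1,3-dipolar cycloaddition of an azomethine ylide to an alkene.

In both reactions the left-hand side holds the same azomethine ylide, `C/[N+:4]([CH2-:3])=[CH:8]/C`: N4 carries a formal positive charge, C3 is a methylene end with a formal negative charge, and C8, doubly bonded to N4, bears a methyl group. Its partner is a terminal alkene with the double bond C2-C7, where C7 is the methylene end: `FC(F)(F)[CH:2]=[CH2:7]` in the trifluoromethyl member and `N#CC[CH:2]=[CH2:7]` in the cyanomethyl member. The right-hand side is one neutral molecule, `C[N:4]1[CH2:3][CH2:7][C@@H:2](C(F)(F)F)[C@@H:8]1C` for the trifluoromethyl member and `C[N:4]1[CH2:3][CH2:7][C@H:2](CC#N)[C@H:8]1C` for the cyanomethyl member, built around a saturated ring of five atoms: N4, C3, C7, C2 and C8. The formal charges are gone. Two bonds are new on the right-hand side, C8-C2 and C3-C7. No bond between two atoms is lost outright: C8-N4 drops to a single bond, and C2-C7 drops to a single bond. The group that changes sits on C2 on both sides of each reaction, so it stands on an atom whose bonds change. In the trifluoromethyl member, C2 carries the trifluoromethyl group, whose carbon bears three fluorine atoms. In the cyanomethyl member, C2 carries the cyanomethyl group, a methylene unit bonded to C2, with the cyano group one carbon away from C2.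

One definition serves both members: right-hand side less left-hand side, taken between the separate, relaxed molecules of the two sides; only the level changes; the reaction energies stay electronic and in the gas phase; two reaction energies within 1.0 kcal/mol of each other are too close to call; otherwise the more negative one is named as the lower; the four numbers rest on the structures optimised at B3LYP-D3(BJ)/def2-SVP. Taken at B3LYP-D3(BJ)/def2-SVP, the reaction energy is -72.5 kcal/mol in the trifluoromethyl member's case and -68.9 kcal/mol in the cyanomethyl member's; the difference comes to 3.6 kcal/mol, and the lower value belongs to the trifluoromethyl member. At ωB97M-V/def2-TZVP the trifluoromethyl member shows a reaction energy of -76.5 kcal/mol, the cyanomethyl member one of -73.5 kcal/mol; the difference comes to 3.0 kcal/mol, and the lower value belongs to the trifluoromethyl member. On paper, the cyanomethyl member's reaction forwards and the trifluoromethyl member's backwards add up to an exchange, whose energy is the cyanomethyl member's reaction energy less the trifluoromethyl member's. The trifluoromethyl member's reaction energy shifts by -4.0 kcal/mol between B3LYP-D3(BJ)/def2-SVP and ωB97M-V/def2-TZVP; the cyanomethyl member's shifts by -4.6 kcal/mol; with its sign, the difference is +3.6 kcal/mol before and +3.0 kcal/mol after the change, 0.6 kcal/mol apart. The count for this class covers 603 pairs built from 487 reactions: 0.8 kcal/mol is the median size of a difference's change, 6.5 kcal/mol that of a reaction energy's shift; in eight pairs out of ten the change is 1.4 kcal/mol or less; a lower member can be named at B3LYP-D3(BJ)/def2-SVP in 488 pairs: at ωB97M-V/def2-TZVP the same member is lower in 442, the other in 2, and the call is too close in 44; this pair was itself counted for the class. Given a further pair from this class, estimate the difference at ωB97M-V/def2-TZVP by the one at B3LYP-D3(BJ)/def2-SVP; eight times out of ten the two lie within 1.4 kcal/mol; of the 488 ranked pairs the ranking survives in 442; one reaction energy alone shifts by 6.5 kcal/mol in the median, at least double the 0.8 kcal/mol of a difference; what is measured is the change of level, not the error of either level. This pair: a change of 0.6 kcal/mol in the difference, within the 1.4 kcal/mol that covers eight pairs in ten; and the trifluoromethyl member keeps the lower reaction energy from B3LYP-D3(BJ)/def2-SVP to ωB97M-V/def2-TZVP.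

How often such an estimate holds was counted on some computed cases of the class; for further cases it may hold less often.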